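Which bonds do you have to make here, and which do you have to break? Take the reaction as drawn: `COC(=O)[C:8]#[N+:4][N-:7]C.CO[C:5]#[C:2]C>>COC(=O)[c:8]1[n:4][n:7](C)[c:5](OC)[c:2]1C`. The step drawn here, read from left to right, is a 1,3-dipolar cycloaddition of a nitrile imine to an alkyne.

Two bonds form, C8-C2 and N7-C5, and you will find neither of them on the left-hand side. Does any bond have to break outright? None does.

What do you start from? The nitrile imine `C[N-:7][N+:4]#[C:8]C(=O)OC` is an open chain of C8, N4 and N7, with a triple bond C8-N4. It carries a formal positive charge on N4 and a formal negative charge on N7. The alkyne `C[C:2]#[C:5]OC` brings the triple bond C2-C5.

And what stands on the right? The product `COC(=O)[c:8]1[n:4][n:7](C)[c:5](OC)[c:2]1C` is one neutral molecule with a five-membered ring of three carbons and two nitrogens. Walk round it and you meet C8, N4, N7, C5 and C2, with C2 joined back to C8. Neither C8-N4 nor C2-C5 is a triple bond on this side: each is now a bond of the ring.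

What sits at the reacting atoms? C8 carries the methyl ester group and N7 a methyl group. C5 carries the methoxy group and C2 a methyl group. You can see how the ends pair up: the ester-bearing carbon bonds to the methyl-bearing alkyne carbon, and the methylated nitrogen bonds to the methoxy-bearing one.

Everything here is at B3LYP-D3(BJ)/def2-SVP in the gas phase, the geometries and harmonic frequencies too; in this class two molecules become one; the two reaction energies told here are taken between the separate, relaxed molecules of the two sides, as the product side's energy less the reactant side's; 298.15 K, every species an ideal gas at 1 atm. This step has an electronic reaction energy of -118.1 kcal/mol; in free energy it stands at -97.7 kcal/mol: a correction of +20.4 kcal/mol. By itself the entropy term is +16.7 kcal/mol: of two molecules' translation and rotation only one molecule's is left in the product; the remaining +3.7 kcal/mol of the correction comes from zero-point energy and thermal enthalpy. Across all classes, over 22,021 computed steps in which two molecules become one (none larger than 28 non-hydrogen atoms), around a median of +18.1 kcal/mol, four in five of the corrections lie from +16.1 kcal/mol to +19.7 kcal/mol; for a similar step of a class not counted here: add 18.1 kcal/mol to its electronic reaction energy; margin 2.0 kcal/mol. The margin is too narrow for some kinds of joining, though, whose correction is only about 15 kcal/mol. +20.0 kcal/mol is the median correction of 384 counted steps of this one class; four in five of them lie from +18.5 kcal/mol to +21.5 kcal/mol; the step told here stands inside that range. On a further step of the class the estimate of the reaction energy in free energy is its electronic reaction energy plus 20.0 kcal/mol, give or take 1.5 kcal/mol, that range's farthest reach from its median; what the margin covers is the correction's spread, not the error of a reaction energy. For this step the coarser estimate is -100.0 kcal/mol, the computed value -97.7 kcal/mol: 2.3 kcal/mol away, outside the coarser rule's margin of 2.0 kcal/mol. The class's rule, worked likewise: -118.1 kcal/mol plus 20.0 kcal/mol gives -98.1 kcal/mol, 0.4 kcal/mol from the computed -97.7 kcal/mol, inside the class's margin of 1.5 kcal/mol; here the class's rule comes nearer.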